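How far along its path does the saddle point of this ring-forming step lie, and where does that place the step among others of its class?

The groups on the reacting atoms can be read straight from the reaction as drawn, `Clc1ccc([C:2]#[N+:3][S-:7])cc1.C[C:8]#[C:6]C=O>>C[c:8]1[c:2](-c2ccc(Cl)cc2)[n:3][s:7][c:6]1C=O`. C2 carries a para-chlorophenyl group and is joined by a triple bond to N3. N3 bears a formal positive charge and has no substituent beyond C2 and S7. S7 bears a formal negative charge and is bonded to N3 alone. This molecule, `[S-][N+]#Cc1ccc(Cl)cc1`, is the nitrile sulfide of the reaction. Its partner, `C[C:8]#[C:6]C=O`, is the alkyne, an aldehyde with a methyl group at the far end of its triple bond. C8 carries the methyl group, C6 carries the formyl group, and the triple bond joins C8 to C6. Each alkyne carbon thus bears one substituent, and the two substituents differ. The step drawn here, read from left to right, is a 1,3-dipolar cycloaddition of a nitrile sulfide to an alkyne.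

Now the account of the bonds. Two bonds form in this one step, C2-C8 and S7-C6. The new bond C2-C8 joins the carbon bearing the chlorophenyl group to the carbon bearing the methyl group. The new bond S7-C6 joins the sulfur to the carbon bearing the formyl group. Neither of the drawn triple bonds survives as such: C2-N3 and C8-C6 both end up as bonds of the new ring. The drawn reaction shows nothing breaking outright, and the two formal charges of the nitrile sulfide are absent from the product as drawn.

The product, `C[c:8]1[c:2](-c2ccc(Cl)cc2)[n:3][s:7][c:6]1C=O`, is an isothiazole, a five-membered ring of three carbons, one nitrogen and one sulfur. Three of its ring atoms come from the nitrile sulfide and two from the alkyne. Going round the ring, one meets C2, N3, S7, C6 and C8, and C8 closes back onto C2. The chlorophenyl group stays on C2, the formyl group on C6 and the methyl group on C8.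

How far a bond has come means the share that it has made of its change in Wiberg bond order between the path's two ends; energies are electronic, at B3LYP-D3(BJ)/def2-SVP, in the gas phase, counted from the complex of the two partners. The step has a barrier of 17.0 kcal/mol and a reaction energy of -68.2 kcal/mol. The saddle point has C2-C8 at 2.23 Å (bond order 0.27) and S7-C6 at 2.74 Å (bond order 0.20). At the saddle point the two forming bonds have come 20% of their way on the mean; its class, 205 steps computed alike, has a median of 18%, with eight of ten from 16% to 20%: this step lies at the upper edge of that span, within a point of its end. Of these steps the half with a reaction energy of -75.4 kcal/mol or under has its saddle points at a median of 17%, the other half at 19%: in this class the bonds have come less far at the saddle points of the more downhill steps; this step is of the less downhill half. Its class beside two others computed alike, in the order of their median reaction energies; each gives that median and the median of how far the bonds have come at the saddle points: this step's class, 205 steps: -75.4 kcal/mol, 18%; a transfer of two hydrogens from an amine borane to a carbonyl group, 97 steps: -15.3 kcal/mol, 38%; an electrocyclic ring opening of a cyclobutene, 210 steps: -9.5 kcal/mol, 45%. A next step of this step's class has 2 points to allow for around the class's median: eight of ten or more of its steps keep within that; less far the more downhill that next step is. This step's reaction energy is better taken from ωB97M-V/def2-TZVP, which on the same geometries gives -77.5 kcal/mol. At ωB97M-V/def2-TZVP the median reaction energy for this step's class would be about -83 kcal/mol in place of -75.4 kcal/mol.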